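`COC(=O)CC1(CC(=O)OC)C[C:5](=[O+:3][O-:7])C1`

Two methylene groups flank C5 in `COC(=O)CC1(CC(=O)OC)C[C:5](=[O+:3][O-:7])C1>>COC(=O)CC1(CC(=O)OC)C[C:5]2(C1)[O:3][O:7]2`. C5 holds no hydrogen. Its third partner is O3, joined to it by a double bond and carrying a formal positive charge. O3 is bonded in turn to O7, a terminal oxygen with a formal negative charge.

The step drawn here, read from left to right, is a closure of a carbonyl oxide to a dioxirane.

What is the rest of the reactant? The two methylene groups belong to a four-membered carbocycle, and both lead to its fourth carbon, a quaternary centre. That centre carries two identical side chains, each a methylene group ending in a methyl ester. The positive and negative charges cancel, and the molecule is neutral overall.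

Which bonds change? C5-O7 forms, between two atoms that the reactant holds one oxygen apart. C5-O3 drops to a single bond. The formation of C5-O7 takes place within the carbon and two oxygens of the reacting unit, in one molecule, with no second partner drawn.

What is new in the product, `COC(=O)CC1(CC(=O)OC)C[C:5]2(C1)[O:3][O:7]2`? It has a three-membered ring made of C5, O3 and O7, and this ring shares C5 with the four-membered carbocycle as a spiro centre. C5 now bears two singly bonded oxygens beside its two methylene groups, and O3 and O7 carry no formal charge.

The two barriers are taken from the reactant at its lowest located minimum; one level serves throughout, B3LYP-D3(BJ)/def2-SVP in the gas phase, for geometries and harmonic frequencies too; in this class one molecule passes through the saddle point. Zero-point energy is what a molecule's vibrations keep at absolute zero; a barrier takes in its change from starting point to saddle point. With zero-point energy the barrier of this step reads 18.8 kcal/mol, in electronic energy 19.7 kcal/mol: they differ by the correction, -0.9 kcal/mol. Counted over 32 of the class's steps, the correction has a median of -0.9 kcal/mol; the middle four fifths reach from -1.4 kcal/mol to -0.7 kcal/mol; the step told here lies inside that range. Take 0.9 kcal/mol off a further step's electronic barrier to estimate its barrier with zero-point energy; of the class's counted steps at least four in five lay within the margin, 0.5 kcal/mol. On this step the rule predicts 18.8 kcal/mol, the calculation finds 18.8 kcal/mol, 0.0 kcal/mol away, inside the margin.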